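Two bonds have to be made in `CC(=O)[C:3]#[N+:5][O-:4].c1csc([C:8]#[CH:9])c1>>CC(=O)[c:3]1[n:5][o:4][c:8](-c2cccs2)[cH:9]1`: C3-C9 forms and O4-C8 forms, and no bond is drawn as broken outright. As drawn, from left to right, this step is a 1,3-dipolar cycloaddition of a nitrile oxide to an alkyne.

The nitrile oxide, `CC(=O)[C:3]#[N+:5][O-:4]`, brings three reacting atoms in a row: C3 is triple-bonded to N5, and N5 is singly bonded to O4. N5 carries the formal positive charge and O4 the formal negative charge. Beyond these atoms, C3 bears an acetyl group, joined through its carbonyl carbon, and no bond of that group changes in this step. The alkyne, `c1csc([C:8]#[CH:9])c1`, brings C8 and C9, joined by a triple bond. C8 bears a thiophene ring, attached at a ring carbon next to the sulfur, and no bond of that ring changes either. C9 is the terminal carbon of the alkyne and bears one hydrogen.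

The drawing pairs the ends of the two molecules in one specific way: C3 meets the hydrogen-bearing C9, and O4 meets the thiophene-bearing C8. C3-N5 and C9-C8 are each drawn as a triple bond on the left and as a ring bond on the right, where neither remains triple.

The product, `CC(=O)[c:3]1[cH:9][c:8](-c2cccs2)[o:4][n:5]1`, holds a new five-membered isoxazole ring, closed by the new bonds C3-C9 and O4-C8, and it carries no formal charges. In that ring, C3 bears the acetyl group, C8 the thiophene ring and C9 its hydrogen.

Counted from the separated molecules: electronic energies, gas phase, geometries from B3LYP-D3(BJ)/def2-SVP throughout. This step's barrier is 12.2 kcal/mol at M06-2X/def2-TZVP and 11.5 kcal/mol at ωB97M-V/def2-TZVP: it moves by -0.7 kcal/mol. Eight of ten of the 111 steps of its class computed alike show a move between -3.8 kcal/mol and -1.5 kcal/mol, with a median of -2.9 kcal/mol: this step lies over the upper end of that span. The barrier at M06-2X/def2-TZVP with the class's median added came within 1.4 kcal/mol of the barrier at ωB97M-V/def2-TZVP in eight of ten or more of these steps: allow for as much on a next step of the class. For this step the sum did not come within the allowance: 9.3 kcal/mol, 2.2 kcal/mol from its barrier at ωB97M-V/def2-TZVP; taken as it is, the barrier at M06-2X/def2-TZVP misses that at ωB97M-V/def2-TZVP by 0.7 kcal/mol; this step is itself among the 111 steps counted.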